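`O=[C:2]=[CH:9]Br.CCO[CH:4]=[CH2:1]`

Two carbon-carbon bonds have to be made in this step: C9-C1 forms and C2-C4 forms. No bond is broken outright. The reactants are `O=[C:2]=[CH:9]Br` and `CCO[CH:4]=[CH2:1]`. In the former, C2 carries the oxygen atom and C9 carries the bromine atom. In the latter, C4 carries the ethoxy group and C1 is the methylene end. C9-C2 drops to a single bond, and C4-C1 drops to a single bond as well. The four labelled carbons thereby close a four-membered ring, and the product is `CCO[C@H:4]1[C:2](=O)[C@@H:9](Br)[CH2:1]1`, in which C2 keeps its carbonyl oxygen.

One saddle point lies between these structures. How high is it, and how does the answer depend on what is being counted? A convention is needed at this point: energies are given in electronic energy at ωB97M-V/def2-TZVP//B3LYP-D3(BJ)/def2-SVP in the gas phase, unless something else is named, and a barrier is counted from the separated molecules. On that basis the calculation finds a 27.7 kcal/mol barrier in electronic energy above the separated molecules at ωB97M-V/def2-TZVP//B3LYP-D3(BJ)/def2-SVP in the gas phase.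

The kind of energy is varied next, with everything else kept. Including the vibrational ground state leads to a 29.1 kcal/mol barrier in electronic energy with zero-point energy above the separated molecules at ωB97M-V/def2-TZVP//B3LYP-D3(BJ)/def2-SVP in the gas phase. The thermal terms then lead to a 28.3 kcal/mol barrier in enthalpy above the separated molecules at ωB97M-V/def2-TZVP//B3LYP-D3(BJ)/def2-SVP in the gas phase. What happens on passing to free energy? The computed value is a 42.1 kcal/mol barrier in free energy (harmonic, 1 atm) above the separated molecules at ωB97M-V/def2-TZVP//B3LYP-D3(BJ)/def2-SVP in the gas phase. With the alternative handling of the soft vibrations, the same saddle point has a 42.5 kcal/mol barrier in free energy (low modes after Grimme, 1 atm) above the separated molecules at ωB97M-V/def2-TZVP//B3LYP-D3(BJ)/def2-SVP in the gas phase. The standard state of a free energy for a dissolved species is a fixed reference concentration of one mole per litre, in place of the reference pressure used for an ideal gas. Referred to that state, the harmonic treatment yields a 40.2 kcal/mol barrier in free energy (harmonic, 1 M) above the separated molecules at ωB97M-V/def2-TZVP//B3LYP-D3(BJ)/def2-SVP in the gas phase, and the soft-mode variant yields a 40.6 kcal/mol barrier in free energy (low modes after Grimme, 1 M) above the separated molecules at ωB97M-V/def2-TZVP//B3LYP-D3(BJ)/def2-SVP in the gas phase.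

The level of theory is the second thing varied, and here with the saddle point and the minima on both sides kept as optimised at B3LYP-D3(BJ)/def2-SVP, the barrier in electronic energy above the separated molecules in the gas phase comes to 21.7 kcal/mol at B3LYP-D3(BJ)/def2-SVP, 18.8 kcal/mol at B3LYP-D3(BJ)/6-31G(d), 24.8 kcal/mol at B3LYP-D3(BJ)/def2-TZVP, 27.3 kcal/mol at M06-2X/def2-TZVP and 27.7 kcal/mol at ωB97M-V/def2-TZVP. Stated as differences against the geometry's own level, going from B3LYP-D3(BJ)/def2-SVP to B3LYP-D3(BJ)/6-31G(d)//B3LYP-D3(BJ)/def2-SVP, in electronic energy in the gas phase, lowers the barrier, counted from the separated molecules, by 2.8 kcal/mol. By the same reckoning, going from B3LYP-D3(BJ)/def2-SVP to B3LYP-D3(BJ)/def2-TZVP//B3LYP-D3(BJ)/def2-SVP, in electronic energy in the gas phase, raises the barrier, counted from the separated molecules, by 3.2 kcal/mol. For the remaining functional with such a difference, going from B3LYP-D3(BJ)/def2-SVP to M06-2X/def2-TZVP//B3LYP-D3(BJ)/def2-SVP, in electronic energy in the gas phase, raises the barrier, counted from the separated molecules, by 5.7 kcal/mol.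

The medium comes at the end of the survey, with two continuum descriptions of each of two solvents. For toluene, going from the gas phase to a conductor-like polarizable continuum model of toluene at B3LYP-D3(BJ)/def2-SVP, in electronic energy, lowers the barrier, counted from the separated molecules, by 1.9 kcal/mol, and going from the gas phase to the SMD (solvation model based on density) continuum model of toluene at B3LYP-D3(BJ)/def2-SVP, in electronic energy, lowers the barrier, counted from the separated molecules, by 2.2 kcal/mol. For acetonitrile, going from the gas phase to a conductor-like polarizable continuum model of acetonitrile at B3LYP-D3(BJ)/def2-SVP, in electronic energy, lowers the barrier, counted from the separated molecules, by 3.8 kcal/mol, and going from the gas phase to the SMD (solvation model based on density) continuum model of acetonitrile at B3LYP-D3(BJ)/def2-SVP, in electronic energy, lowers the barrier, counted from the separated molecules, by 4.7 kcal/mol.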